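Start with what sits where in `COC/[CH:9]=[CH:5]/[CH:4]=[CH2:6].CO/[CH:2]=[CH:1]/C#N>>COC[C@H:9]1[CH:5]=[CH:4][CH2:6][C@H:1](C#N)[C@H:2]1OC`. C9 carries a methoxymethyl group, while C6 is a bare methylene end. On the other partner, C1 carries the cyano group and C2 the methoxy group. As drawn, from left to right, this step is a Diels-Alder reaction. Two bonds form, C6-C1 and C9-C2. C6-C4, C5-C9 and C1-C2 each drop to a single bond, and C4-C5 rises to a double bond. The six reacting atoms make a ring at the transition state, and this path is the exo one, with the cyano group as reference.

How hard should this be, judging from the drawing alone? The forecaster reasoned that the methoxy group on C2 would partly counteract the cyano group on C1. The forecaster concluded that this pair would be only moderately activated. The barrier should then sit above that of a strongly polarized pair. The forecaster expected a strongly exothermic step, since two pi bonds would be traded for two sigma bonds. It thought the lost conjugation at the methoxy-bearing alkene would slightly reduce the gain.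

Time for energies. What follows is electronic energy at ωB97M-V/def2-TZVP on geometries from B3LYP-D3(BJ)/def2-SVP in the gas phase, with each barrier counted from the separated molecules, wherever nothing else is named. The calculation gives a barrier of 24.7 kcal/mol at ωB97M-V/def2-TZVP//B3LYP-D3(BJ)/def2-SVP in the gas phase, in electronic energy, above the separated molecules. Concerning the climb, the blind forecast of 24.0 kcal/mol for the barrier in electronic energy above the separated molecules at ωB97M-V/def2-TZVP//B3LYP-D3(BJ)/def2-SVP in the gas phase turned out 0.7 kcal/mol too low, which counts as a hit.

Next question: where does the count start? Move the zero to the complex that the two partners form, and the saddle point sits at a barrier of 28.2 kcal/mol at ωB97M-V/def2-TZVP//B3LYP-D3(BJ)/def2-SVP in the gas phase, in electronic energy, above the complex of the two partners. Counted from the complex of the two partners the barrier in electronic energy at B3LYP-D3(BJ)/def2-SVP in the gas phase is 5.4 kcal/mol higher than counted from the separated molecules. Keep basis-set superposition in mind: with a double-zeta basis, partners that sit close use each other's basis functions, so the complex and the saddle point both come out a few kcal/mol too low relative to the separated molecules.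

Now vary the method and leave the structures alone. Keeping the structures of the saddle point and of the minima on both sides as B3LYP-D3(BJ)/def2-SVP gave them, the barrier in electronic energy above the separated molecules in the gas phase is 18.4 kcal/mol at B3LYP-D3(BJ)/def2-SVP, 22.8 kcal/mol at B3LYP-D3(BJ)/def2-TZVP, 16.3 kcal/mol at PBE0-D3(BJ)/def2-SVP, 26.2 kcal/mol at ωB97X-D/def2-TZVP and 24.7 kcal/mol at ωB97M-V/def2-TZVP. Against the geometry's own level, the change of basis comes first. Set against B3LYP-D3(BJ)/def2-SVP, B3LYP-D3(BJ)/def2-TZVP//B3LYP-D3(BJ)/def2-SVP raises the barrier, counted from the separated molecules, by 4.4 kcal/mol; both barriers are in electronic energy in the gas phase. Swapping the functional on the same basis is the next case. Set against B3LYP-D3(BJ)/def2-SVP, PBE0-D3(BJ)/def2-SVP//B3LYP-D3(BJ)/def2-SVP lowers the barrier, counted from the separated molecules, by 2.1 kcal/mol; both barriers are in electronic energy in the gas phase. Swapping both is the third case. Set against B3LYP-D3(BJ)/def2-SVP, ωB97X-D/def2-TZVP//B3LYP-D3(BJ)/def2-SVP raises the barrier, counted from the separated molecules, by 7.8 kcal/mol; both barriers are in electronic energy in the gas phase.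

For acetonitrile, at B3LYP-D3(BJ)/def2-SVP, in electronic energy, a conductor-like polarizable continuum model of acetonitrile in place of the gas phase raises the barrier, counted from the separated molecules, by 1.9 kcal/mol. The second acetonitrile model reads alongside it: at B3LYP-D3(BJ)/def2-SVP, in electronic energy, the SMD (solvation model based on density) continuum model of acetonitrile in place of the gas phase raises the barrier, counted from the separated molecules, by 1.9 kcal/mol. For toluene, at B3LYP-D3(BJ)/def2-SVP, in electronic energy, a conductor-like polarizable continuum model of toluene in place of the gas phase raises the barrier, counted from the separated molecules, by 1.1 kcal/mol. The second toluene model closes the set: at B3LYP-D3(BJ)/def2-SVP, in electronic energy, the SMD (solvation model based on density) continuum model of toluene in place of the gas phase raises the barrier, counted from the separated molecules, by 1.6 kcal/mol.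

Where does the step lead? The path ends at a -29.9 kcal/mol reaction energy at ωB97M-V/def2-TZVP//B3LYP-D3(BJ)/def2-SVP in the gas phase, in electronic energy, between the minima at the two ends of the path. The geometry's own level has a -24.5 kcal/mol reaction energy at B3LYP-D3(BJ)/def2-SVP in the gas phase, in electronic energy, between the minima at the two ends of the path. The two sides show a -40.9 kcal/mol reaction energy at ωB97M-V/def2-TZVP//B3LYP-D3(BJ)/def2-SVP in the gas phase, in electronic energy, between the separate, relaxed molecules of the two sides. The blind forecast of -38.0 kcal/mol for the reaction energy in electronic energy between the separate, relaxed molecules of the two sides at ωB97M-V/def2-TZVP//B3LYP-D3(BJ)/def2-SVP in the gas phase turned out 2.9 kcal/mol too high.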